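Let us start with what is drawn on the board. The reactant is `C[C@H](OO)C(=O)O`, with labels `C[C@H:8]([O:6]O)[C:7](O)=[O:3]`. C8 is a saturated carbon that carries a methyl group, a hydrogen, the hydroperoxy group through O6, and the carboxylic acid carbon C7. C7 bears a hydroxyl group and the carbonyl oxygen O3. The product is `C[C@H:8]1[O:3][C@@:7]1(O)[O:6]O`: a three-membered ring of C8, O3 and C7, in which C7 keeps its hydroxyl group and now holds the hydroperoxy group as well.

We can list the bonds straight from the two drawings. C8-O6 breaks. C7-O6 forms, so the hydroperoxy group moves over to the neighbouring carbon. C8-O3 forms and gives the small ring. C7-O3 drops to a single bond. The reacting atoms C8, O6, C7 and O3 make up a ring of four atoms at the transition state.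

What would one expect from the structures alone? The forecaster reasoned that O3 could attack C8 only once C8-O6 had been weakened, since C8 was thought to offer no low-lying acceptor orbital otherwise. It reasoned that C7 could take up O6 at the expense of its carbonyl pi bond. The forecaster therefore expected C8-O6 to stretch first, with O6 sliding across to C7, and it expected the closure of O3 onto C8 to come afterwards. From this the forecaster pictured a single transition state but a path in two stages, the migration and then the ring closure. The forecaster judged that the product should lie above the reactant, and it concluded that the transition state would be late. On the cost, the forecaster argued that losing a carbon-oxygen bond at a carbon with only a methyl group for support, giving up the carbonyl pi bond and building a small ring should all be paid for at once, with a leaving group that it thought mediocre.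

Now we walk along the computed path, and we fix our conventions beforehand: barriers are counted from the minimum at the reactant end of the path; unless something else is named they are given in electronic energy, in the gas phase, at B3LYP-D3(BJ)/def2-SVP. Also, the bond orders are of Wiberg's kind, in the IAO basis.

We look at the three oxygen contacts around C8 and C7 at a point on the reactant side of the climb: 24% into the stretch of the path in which the bonds change, the electronic energy at B3LYP-D3(BJ)/def2-SVP in the gas phase stands at 43.9 kcal/mol above the minimum at the reactant end of the path; C7-O6 is 2.01 Å long (bond order 0.14), C8-O3 is 2.38 Å long (0.06), C8-O6 is 1.89 Å long (0.68).

Where does the top lie? In the calculation, the transition state lies at 64% of the stretch of the path in which the bonds change. The climb to it is a barrier in electronic energy above the minimum at the reactant end of the path at B3LYP-D3(BJ)/def2-SVP in the gas phase that comes to 78.3 kcal/mol. A single-point refinement on the same geometries yields a barrier in electronic energy above the minimum at the reactant end of the path at ωB97M-V/def2-TZVP//B3LYP-D3(BJ)/def2-SVP in the gas phase that comes to 84.2 kcal/mol. As to the height, the blind forecast of 55.0 kcal/mol for the barrier in electronic energy above the minimum at the reactant end of the path at B3LYP-D3(BJ)/def2-SVP in the gas phase came out 23.3 kcal/mol too low.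

Next we want to see the ring-closing contact of O3 with C8 just past the top, beside the two bonds of O6: 74% into the stretch of the path in which the bonds change, the electronic energy at B3LYP-D3(BJ)/def2-SVP in the gas phase stands at 75.0 kcal/mol above the minimum at the reactant end of the path; C7-O6 is 1.47 Å long (bond order 0.79), C8-O3 is 2.12 Å long (0.52), C8-O6 is 2.33 Å long (0.13).

How do the changes line up? C8-O6 is half changed at 49% of the stretch of the path in which the bonds change, and C8-O3 is half changed at 72% of that stretch. Concerning the sequence, the blind forecast that C8-O6 would change before C8-O3 along the path holds: along the path C8-O6 changes before C8-O3. For the migrating oxygen's new bond, along the path C7-O6 changes before C8-O3.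

The blind forecast that the path would run in two stages does not hold: along the path the bonds change in one stage. On the position of the top among the bond changes, the forecast that the transition state would be late does not hold: judged by how far the bond changes have come, the transition state is central.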